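Frontier orbitals of the two molecules open these notes, and the names come with them: partner A is `C/[C:2](=[S+:8]\[O-:1])C1OCCO1`, which bears O1, C2 and S8, and partner B is `[CH:7]#[C:4]CO`, which bears C4 and C7. What follows is electronic energy at ωB97M-V/def2-TZVP on geometries from B3LYP-D3(BJ)/def2-SVP in the gas phase, with each barrier counted from the complex of the two partners, wherever nothing else is named. Partner A has the HOMO of partner A at -6.6 eV at B3LYP-D3(BJ)/def2-SVP and the LUMO of partner A at -2.0 eV at B3LYP-D3(BJ)/def2-SVP. Partner B has the HOMO of partner B at -7.5 eV at B3LYP-D3(BJ)/def2-SVP and the LUMO of partner B at 0.4 eV at B3LYP-D3(BJ)/def2-SVP. Keep those four values in mind and go to the drawing, `C/[C:2](C1OCCO1)=[S+:8]\[O-:1].OC[C:4]#[CH:7]>>C[C@:2]1(C2OCCO2)[S:8][O:1][CH:7]=[C:4]1CO`. The step drawn here, read from left to right, is a 1,3-dipolar cycloaddition of a sulfine (a thiocarbonyl oxide) to an alkyne. This sulfine has two forms, and this step starts from the one with the larger group on carbon across from the oxygen; its barrier and reaction energy count from that form alone.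

Reading the structures: C2-C4 and O1-C7 are the two bonds that form, and they close a ring of five atoms, namely C2, S8, O1, C7 and C4. C2-S8 drops to a single bond, and the triple bond C4-C7 becomes a double bond. The formal charges on S8 and O1 are gone in the product. C2 carries a methyl group and a five-membered ring with two oxygens, C4 carries the hydroxymethyl group, and C7 carries a hydrogen.

Open questions for myself. Which partner gives electrons to which? How long are the two new bonds at the saddle point, and which of them has come further? What does it cost to bend each partner into shape? How high is the barrier, and where does the step end?

Electrons come up now. The gap from the HOMO of partner B to the LUMO of partner A at B3LYP-D3(BJ)/def2-SVP, 5.5 eV, is smaller than the gap from the HOMO of partner A to the LUMO of partner B at B3LYP-D3(BJ)/def2-SVP, 7.0 eV. By bond order is meant the Wiberg bond order in the IAO basis, by charge the IAO charge, at B3LYP-D3(BJ)/def2-SVP. Across the two molecules, the transition state carries a net charge of -0.01 e on partner A at the transition state and a net charge of 0.01 e on partner B at the transition state.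

Geometry next. The saddle point has lengths of 2.25 Å for C2-C4 and 2.13 Å for O1-C7 at the transition state. The same two bonds end up with a C2-C4 distance of 1.52 Å at the product end of the path and an O1-C7 distance of 1.35 Å. On bond order, the bond order of C2-C4 at the transition state, 0.34, and that of O1-C7, 0.32, are about the same. C2-C4 has made 34% of its change in bond order at the transition state, and O1-C7 has made 29% of its change in bond order. On average the two forming bonds stand at 32% of their change in bond order, and the transition state is early. The bonds already present appear as C2-S8 with a bond order of 1.28 at the transition state, C4-C7 with a bond order of 2.47 and S8-O1 with a bond order of 1.15. How does the change run along the path? Along the path the bonds change in one stage, with a synchronicity of 0.92 at the transition state.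

Now the height of the climb. The calculation gives a barrier of 30.9 kcal/mol at ωB97M-V/def2-TZVP//B3LYP-D3(BJ)/def2-SVP in the gas phase, in electronic energy, above the complex of the two partners. For the cost of bending each partner into shape, the 17.2 kcal/mol of electronic energy to distort partner A, the 11.4 kcal/mol of electronic energy to distort partner B and the electronic interaction energy of -17.1 kcal/mol between them add up to the barrier of 11.5 kcal/mol in electronic energy above the separated molecules at B3LYP-D3(BJ)/def2-SVP in the gas phase. The path closes with a -48.7 kcal/mol reaction energy at ωB97M-V/def2-TZVP//B3LYP-D3(BJ)/def2-SVP in the gas phase, in electronic energy, between the minima at the two ends of the path.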